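Notes to self: start at the reactant end of the path, with every bond still as drawn on the left: `O=[C:9]1[CH2:8][C@@:3](c2ccccc2)(c2ccc(Cl)cc2)[O:6]1>>O=[C:9]=[O:6].Clc1ccc([C:3](c2ccccc2)=[CH2:8])cc1`. As drawn, from left to right, this step is a loss of carbon dioxide from a beta-lactone ([2+2] cycloreversion to an alkene).

One molecule stands on the left, `O=[C:9]1[CH2:8][C@@:3](c2ccccc2)(c2ccc(Cl)cc2)[O:6]1`, and two stand on the right, carbon dioxide `O=[C:9]=[O:6]` and the alkene `[CH2:8]=[C:3](c1ccccc1)c1ccc(Cl)cc1`. The reactant holds one four-membered ring. Going round it, the atoms are C9, C8, C3 and O6, and O6 closes back onto C9. C9 is the carbonyl carbon of the lactone: an unlabelled exocyclic oxygen is double-bonded to it, and its single bonds go to O6 and C8. C8 is a methylene carbon with two hydrogens. C3 is a quaternary carbon, bonded to O6 and C8 in the ring and carrying two aryl groups outside it: a plain phenyl group and a phenyl group with chlorine para to the point of attachment. C3 is the one stereocentre of the reactant. On the right that carbon is an alkene carbon, and the stereocentre is gone.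

Now the bookkeeping. Two bonds break: C8-C9 and C3-O6. They are opposite edges of the ring, so the ring comes apart into two fragments. One fragment keeps C9, O6 and the exocyclic oxygen. The other keeps C3 and C8 with everything attached to them. O6-C9 rises to a double bond, and C9 ends with two double bonds, one to O6 and one to the unlabelled oxygen. C8-C3 rises to a double bond, which gives the alkene, with both aryl groups on C3 and two hydrogens on C8. No bond forms between atoms that were apart in the reactant: each double bond is built on a single bond that was already there.

What sits at each ring atom: C3 has both aryl groups directly on it, C8 bears hydrogens alone, C9 bears the exocyclic oxygen, and O6 has nothing beyond its two ring bonds. So C3-O6 joins the diaryl carbon to the ring oxygen, and C8-C9 joins the methylene carbon to the carbonyl carbon. The chlorine stays on its aryl group throughout. Every atom of the reactant ends up in one of the two products, nothing else enters, and no species carries a formal charge as drawn.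

At B3LYP-D3(BJ)/def2-SVP in the gas phase: electronic energies, counted from the minimum at the reactant end of the path; a bond's progress is the share made of its change in Wiberg bond order between the path's two ends. The barrier comes to 26.9 kcal/mol, the reaction energy to -17.3 kcal/mol. The saddle point has C8-C9 at 1.67 Å (bond order 0.71) and C3-O6 at 2.30 Å (bond order 0.13). On the mean the two breaking bonds have come 55% of their way at the saddle point; the 142 steps of its class computed alike show a median of 59%, eight of ten between 57% and 60%: this step lies under the lower end of that span. Up to a reaction energy of -14.7 kcal/mol, their median, these steps make up the more downhill half, with saddle points at a median of 59%; the other half at 59%: within a point of each other: in this class the two halves do not part; this step is of the more downhill half. Three classes, computed alike and ordered by their median reaction energies, each with that median and, behind it, the median of how far the bonds have come at its saddle points: a 1,3-dipolar cycloaddition of an azomethine imine to an alkene, 120 steps: -37.5 kcal/mol, 31%; this step's class, 142 steps: -14.7 kcal/mol, 59%; a Cope rearrangement, 509 steps: -2.0 kcal/mol, 49%. Over the steps of this step's class the bond in C8-C9's place is the further along at the saddle point in 0 of every 100, the one in C3-O6's place in 98; in 2 the two are level or no call can be made; in this step C3-O6 is the further along. A next step of this step's class has 2 points to allow for around the class's median: eight of ten or more of its steps keep within that. B3LYP-D3(BJ)/def2-SVP puts this step's barrier too low: on the same geometries ωB97M-V/def2-TZVP gives 34.5 kcal/mol.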